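In the lactone ring of `O=c1[cH:7][cH:8][c:6](C(F)(F)F)[cH:4]o1`, C4 is bonded to the ring oxygen and carries hydrogen, C7 is bonded to the carbonyl carbon, and the trifluoromethyl group sits on C6, the ring neighbour of C4. In the alkyne `[CH:1]#[C:2]c1cccs1`, C2 bears the thiophene ring and C1 carries hydrogen. The step as drawn is `O=c1o[cH:4][c:6](C(F)(F)F)[cH:8][cH:7]1.c1csc([C:2]#[CH:1])c1>>O=C1O[C@@H:4]2[C:6](C(F)(F)F)=[CH:8][C@H:7]1[CH:1]=[C:2]2c1cccs1`. As drawn, from left to right, this step is a Diels-Alder reaction of a 2-pyrone with an alkyne. Two bonds form, C7-C1 and C4-C2. In the drawn product C8-C6 rises to a double bond, C7-C8 and C6-C4 drop to single bonds, and the triple bond C1-C2 becomes a double bond.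

From these structures the forecaster reasoned that the lactone and the trifluoromethyl group would lower the electron density of the diene. It reasoned that the thienyl group would raise the density of the triple bond a little, which would leave a moderate frontier orbital gap. An alkyne was thought to be a poorer dienophile than a comparable alkene because bending its linear carbons should cost energy. The pyrone ring should also lose some stabilisation at the transition state. From these points the forecaster inferred a figure for the barrier. The forecaster argued that the two new carbon-carbon bonds should release a good deal of energy, but that the bicyclic adduct and the lost ring stabilisation would cut the gain. It expected the lactone bridge to keep the product from relaxing, and it concluded that the step would be clearly downhill with a reduced gain.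

What follows is electronic energy at ωB97M-V/def2-TZVP on geometries from B3LYP-D3(BJ)/def2-SVP in the gas phase wherever nothing else is named, with each barrier counted from the separated molecules. For the climb to the saddle point, the calculation gives a barrier in electronic energy above the separated molecules at ωB97M-V/def2-TZVP//B3LYP-D3(BJ)/def2-SVP in the gas phase that comes to 22.6 kcal/mol. The blind forecast of 25.0 kcal/mol for the barrier in electronic energy above the separated molecules at ωB97M-V/def2-TZVP//B3LYP-D3(BJ)/def2-SVP in the gas phase lies 2.4 kcal/mol over the calculated value.

Turning to the level of theory, the barrier in electronic energy above the separated molecules in the gas phase, always with the saddle point and the minima on both sides as optimised at B3LYP-D3(BJ)/def2-SVP, comes to 17.5 kcal/mol at B3LYP-D3(BJ)/def2-SVP, 23.3 kcal/mol at M06-2X/def2-TZVP, 23.4 kcal/mol at ωB97X-D/6-311+G(d,p) and 22.6 kcal/mol at ωB97M-V/def2-TZVP. Set against B3LYP-D3(BJ)/def2-SVP, M06-2X/def2-TZVP//B3LYP-D3(BJ)/def2-SVP raises the barrier, counted from the separated molecules, by 5.8 kcal/mol, both in electronic energy in the gas phase. In the same comparison, set against B3LYP-D3(BJ)/def2-SVP, ωB97X-D/6-311+G(d,p)//B3LYP-D3(BJ)/def2-SVP raises the barrier, counted from the separated molecules, by 5.9 kcal/mol, both in electronic energy in the gas phase.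

The medium comes last, with two continuum models for each of two solvents. Going from the gas phase to a conductor-like polarizable continuum model of acetonitrile at B3LYP-D3(BJ)/def2-SVP, in electronic energy, raises the barrier, counted from the separated molecules, by 1.5 kcal/mol. With the second model of that solvent, going from the gas phase to the SMD (solvation model based on density) continuum model of acetonitrile at B3LYP-D3(BJ)/def2-SVP, in electronic energy, moves the barrier, counted from the separated molecules, by 0.7 kcal/mol, which counts as about the same. For toluene, going from the gas phase to a conductor-like polarizable continuum model of toluene at B3LYP-D3(BJ)/def2-SVP, in electronic energy, moves the barrier, counted from the separated molecules, by 0.8 kcal/mol, which counts as about the same. With the remaining model, going from the gas phase to the SMD (solvation model based on density) continuum model of toluene at B3LYP-D3(BJ)/def2-SVP, in electronic energy, moves the barrier, counted from the separated molecules, by 0.7 kcal/mol, which counts as about the same.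

The step leads to the bicyclic adduct `O=C1O[C@H]2C(c3cccs3)=C[C@@H]1C=C2C(F)(F)F`. The path has a reaction energy of -29.7 kcal/mol in electronic energy between the minima at the two ends of the path at B3LYP-D3(BJ)/def2-SVP in the gas phase. The step shows a reaction energy of -34.1 kcal/mol in electronic energy between the minima at the two ends of the path at ωB97M-V/def2-TZVP//B3LYP-D3(BJ)/def2-SVP in the gas phase. The calculation gives a reaction energy of -41.1 kcal/mol in electronic energy between the separate, relaxed molecules of the two sides at ωB97M-V/def2-TZVP//B3LYP-D3(BJ)/def2-SVP in the gas phase. The blind forecast of -15.0 kcal/mol for the reaction energy in electronic energy between the separate, relaxed molecules of the two sides at ωB97M-V/def2-TZVP//B3LYP-D3(BJ)/def2-SVP in the gas phase lies 26.1 kcal/mol over the calculated value.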